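The reactant `C[N:3]1[CH2:9][C@H]1CO` is a three-membered ring made of one nitrogen and two carbons. The ring nitrogen N3 carries a methyl group. One ring carbon is a stereocentre and bears a hydroxymethyl group. The other ring carbon, C9, is a methylene that holds H9 and is bonded directly to N3. With labels on the reacting atoms the step is written `C[N:3]1[C@H](CO)[CH2:9]1>>C[NH+:3]1[C@H](CO)[CH-:9]1`. Two bonds change in it: C9-H9 breaks and N3-H9 forms. In the product `C[NH+:3]1[CH-:9][C@H]1CO` the nitrogen has four substituents and a formal positive charge, and C9 keeps one hydrogen and a formal negative charge. N3, C9 and H9 are the only reacting atoms, so the transition state contains a ring of three atoms, with H9 placed across the edge between N3 and C9.

What would one expect from these drawings alone? The forecaster reasoned that a single hydrogen bridging two neighbouring atoms leaves room for no intermediate, so the path should run in one stage through one transition state. It reasoned that the loss of the old bond and the gain of the new one would go through the same bridged hydrogen, so the two bonds should change together. The forecaster held that the carbanion would receive only weak help from the neighbouring carbon with its hydroxymethyl group. The forecaster thought that the positive nitrogen would be a small centre with nothing around it to support the charge. The product was therefore expected to lie high above the reactant, and the transition state was expected to be late. The forecaster argued that the acute angle at the migrating hydrogen and the separation of charge should both make the transfer costly.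

Two conventions are needed to follow the path. For the energies, the level is B3LYP-D3(BJ)/def2-SVP in the gas phase and the energies are given in electronic energy, unless something else is named; a barrier is counted from the minimum at the reactant end of the path. For the bonds, bond orders are Wiberg bond orders in the IAO basis.

The thing to look at near the reactant end is the position of H9 between its two partners, and the calculation gives that at 30% of the stretch of the path in which the bonds change the electronic energy at B3LYP-D3(BJ)/def2-SVP in the gas phase is 64.0 kcal/mol above the minimum at the reactant end of the path, with N3-H9 at 1.38 Å (bond order 0.23), C9-H9 at 1.21 Å (0.69). Next comes the question of where the top of the path stands: in the calculation, the transition state lies at 59% of the stretch of the path in which the bonds change. On that placement, the blind forecast that the transition state would be late holds: judged by how far the bond changes have come, the transition state is late.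

The height at the top is given by the calculation as a 72.2 kcal/mol barrier in electronic energy above the minimum at the reactant end of the path at B3LYP-D3(BJ)/def2-SVP in the gas phase. On the same geometries a second functional gives a 70.3 kcal/mol barrier in electronic energy above the minimum at the reactant end of the path at ωB97M-V/def2-TZVP//B3LYP-D3(BJ)/def2-SVP in the gas phase. As for the height, the blind forecast of 70.0 kcal/mol for the barrier in electronic energy above the minimum at the reactant end of the path at B3LYP-D3(BJ)/def2-SVP in the gas phase came out 2.2 kcal/mol too low.

What remains to look at is the product end, where H9 should be found beside the nitrogen. There the calculation gives that at 95% of the stretch of the path in which the bonds change the electronic energy at B3LYP-D3(BJ)/def2-SVP in the gas phase is 69.7 kcal/mol above the minimum at the reactant end of the path, with N3-H9 at 1.02 Å (bond order 0.81), C9-H9 at 1.82 Å (0.07).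

How do the two bonds share the stretch between these points? According to the calculation, C9-H9 is half changed at 46% of the stretch of the path in which the bonds change, and N3-H9 is half changed at 47% of that stretch. On the sequence: the blind forecast that the two bonds would change together along the path is left without a verdict here. On the number of stages: the forecast that the path would run in one stage holds: the path has a single stage.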